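`C[c:9]1[n:2][cH:6][n:7][n:5]1O`

C9-C6 forms and N5-C9 breaks: these are the two events that turn `C[c:9]1[n:2][cH:6][n:7][n:5]1O` into `C[C:9]1=[N:2][CH:6]1/[N:7]=[N:5]/O`. Before any number is quoted, it is worth asking what the drawings alone establish.

The reactant is a five-membered ring made of C9, N2, C6, N7 and N5. C9 carries the methyl group and N5 carries the hydroxyl group. In the product, C9, N2 and C6 make up a three-membered ring, and C6 bears a chain of N7 and N5 that ends in the hydroxyl group. So the large ring is opened at one place and a small ring is closed across it. In the product drawing C9 and N2 are joined by a double bond, as are N7 and N5, while C6 holds single bonds to both of its nitrogen neighbours.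

What has to be known next? How high is the saddle point above the reactant minimum, how does the product minimum stand against it, and how far does each answer depend on the level at which the energy is evaluated? The saddle point and the minima on both sides were optimised at B3LYP-D3(BJ)/def2-SVP, and every other level is a single point on those structures.

A convention is needed before an energy can mean anything: what follows is electronic energy at B3LYP-D3(BJ)/def2-SVP in the gas phase wherever nothing else is named, with each barrier counted from the minimum at the reactant end of the path.

What does the geometry's own level say of the climb? The calculation finds a barrier of 95.4 kcal/mol in electronic energy above the minimum at the reactant end of the path at B3LYP-D3(BJ)/def2-SVP in the gas phase. With the dispersion term left off, the answer is a barrier of 95.0 kcal/mol in electronic energy above the minimum at the reactant end of the path at B3LYP/def2-SVP//B3LYP-D3(BJ)/def2-SVP in the gas phase. The next level to consult returns a barrier of 98.7 kcal/mol in electronic energy above the minimum at the reactant end of the path at M06-2X/def2-TZVP//B3LYP-D3(BJ)/def2-SVP in the gas phase. The remaining one yields a barrier of 97.3 kcal/mol in electronic energy above the minimum at the reactant end of the path at ωB97M-V/def2-TZVP//B3LYP-D3(BJ)/def2-SVP in the gas phase.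

And where does the product end up? The geometry's own level has a reaction energy in electronic energy between the minima at the two ends of the path at B3LYP-D3(BJ)/def2-SVP in the gas phase that comes to 50.7 kcal/mol. Taking the other levels in the same order, there is a reaction energy in electronic energy between the minima at the two ends of the path at B3LYP/def2-SVP//B3LYP-D3(BJ)/def2-SVP in the gas phase that comes to 50.1 kcal/mol. Next comes a reaction energy in electronic energy between the minima at the two ends of the path at M06-2X/def2-TZVP//B3LYP-D3(BJ)/def2-SVP in the gas phase that comes to 47.7 kcal/mol. Then there is a reaction energy in electronic energy between the minima at the two ends of the path at ωB97M-V/def2-TZVP//B3LYP-D3(BJ)/def2-SVP in the gas phase that comes to 47.8 kcal/mol.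

What remains to ask is the size of each displacement of the barrier for this one saddle point. Set against B3LYP-D3(BJ)/def2-SVP, B3LYP/def2-SVP//B3LYP-D3(BJ)/def2-SVP moves the barrier, counted from the minimum at the reactant end of the path, by 0.5 kcal/mol, which counts as about the same, both in electronic energy in the gas phase. Set against B3LYP-D3(BJ)/def2-SVP, M06-2X/def2-TZVP//B3LYP-D3(BJ)/def2-SVP raises the barrier, counted from the minimum at the reactant end of the path, by 3.3 kcal/mol, both in electronic energy in the gas phase. Set against B3LYP-D3(BJ)/def2-SVP, ωB97M-V/def2-TZVP//B3LYP-D3(BJ)/def2-SVP raises the barrier, counted from the minimum at the reactant end of the path, by 1.9 kcal/mol, both in electronic energy in the gas phase.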